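In `Fc1cc(F)cc([C:2]#[CH:9])c1.C[BH:7]C>>C[B:7](C)[C:2](c1cc(F)cc(F)c1)=[CH2:9]` three bonds are at stake: C2-B7 and C9-H7 form, and B7-H7 breaks. As drawn, from left to right, this step is a hydroboration of an alkyne by a free monomeric borane, boron and hydrogen adding to one side over four centres.

Reading the two sides in turn settles what is attached to what. On the left, C2 and C9 are the two carbons of the terminal alkyne: C2 carries the benzene ring with its two fluorine atoms, and C9 carries one hydrogen. The borane has B7 bonded to two methyl groups and to H7. On the right, the product has B7 on C2, the carbon that also holds the ring, and the former H7 on C9, which now stands as a methylene end bearing two hydrogens. C2-C9, drawn as a triple bond on the left, is drawn as a double bond on the right, and B7 keeps its two methyl groups throughout. The ring and its two fluorine atoms stand unchanged on both sides.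

What the drawing leaves open is the energy along the way between these two sides and the state of the three bonds on that way. Throughout, energies are given in electronic energy at B3LYP-D3(BJ)/def2-SVP in the gas phase and a barrier is counted from the complex of the two partners, unless something else is named. For the bonds, by bond order is meant the Wiberg bond order in the IAO basis. The path runs in one stage.

Where along the way between the two sides does the transition state lie? The transition state is reached at 41% of the stretch of the path in which the bonds change. How high does it stand above the starting complex? The calculation gives a barrier of 7.7 kcal/mol at B3LYP-D3(BJ)/def2-SVP in the gas phase, in electronic energy, above the complex of the two partners. Beside it stands a barrier of 8.1 kcal/mol at ωB97M-V/def2-TZVP//B3LYP-D3(BJ)/def2-SVP in the gas phase, in electronic energy, above the complex of the two partners.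

How far have C2-B7, C9-H7 and B7-H7 come at that saddle point? Early or late is judged here by the bond orders: on average the three forming and breaking bonds have come 29% of their way at the transition state (early under 40%, late over 60%), which makes it early; the place on the way, in per cent of the stretch, is a second measure. Two comparisons can be placed at C2-B7. At the transition state, C2-B7 is further along than C9-H7, and at the transition state, B7-H7 is less advanced than C2-B7.

What do the two bonds to H7, C9-H7 and B7-H7, look like beyond the saddle point? At 50% of the stretch of the path in which the bonds change, the electronic energy at B3LYP-D3(BJ)/def2-SVP in the gas phase is 6.2 kcal/mol above the complex of the two partners, with C2-B7 at 1.72 Å (bond order 0.62), C9-H7 at 1.50 Å (0.32), B7-H7 at 1.31 Å (0.55).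

Then C2-B7, C9-H7 and B7-H7 are read once more: at 96% of that stretch the energy is -27.9 kcal/mol, with C2-B7 at 1.56 Å (bond order 0.91), C9-H7 at 1.11 Å (0.92), B7-H7 at 2.17 Å (0.03).

From the point at 96% of that stretch the energy has 18.3 kcal/mol yet to fall to the minimum at the product end of the path. Over the whole step stands a -46.2 kcal/mol reaction energy at B3LYP-D3(BJ)/def2-SVP in the gas phase, in electronic energy, between the minima at the two ends of the path.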